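Look first at the drawing of the hydrogen member: `[CH:6]#[N+:3][CH2-:8].FC(F)[C:9]1=[CH:7]CCCC1>>FC(F)[C@:9]12CCCC[C@H:7]1[CH2:8][N:3]=[CH:6]2`. What sits on the reacting atoms? The three-atom chain runs from C6 through N3 to C8, with a positive charge drawn on N3 and a negative one on C8. C6 carries a hydrogen, and C8 is a methylene end. In the partner `FC(F)[C:9]1=[CH:7]CCCC1`, C9 carries the difluoromethyl group and C7 carries one hydrogen, with a double bond between them inside the ring. Two bonds form: C6-C9 and C8-C7. C9-C7 drops to a single bond, and C6-N3 drops from a triple to a double bond.

Now the one change, in the methyl member: `C[C:6]#[N+:3][CH2-:8].FC(F)[C:9]1=[CH:7]CCCC1>>C[C:6]1=[N:3][CH2:8][C@H:7]2CCCC[C@@:9]12C(F)F`. A methyl group replaces the hydrogen on C6. You are therefore looking at a group placed directly on an atom that gains a bond, and that bond ends at the carbon bearing the difluoromethyl group.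

What would you expect from the structures alone? The forecaster reasoned that a hydrogen on C6 would reach C9 with ease. It argued that a methyl group would be pushed against the difluoromethyl group and the ring methylenes as C6-C9 closed. The forecaster assumed that the methyl group would stabilize the free reactant more than the transition state. It judged that any gain from the mildly electron-poor alkene would be small. The forecaster expected the hydrogen member to have the lower barrier by a clear gap.

The level is ωB97M-V/def2-TZVP//B3LYP-D3(BJ)/def2-SVP in the gas phase, the energies are given in electronic energy and a barrier is counted from the separated molecules, unless something else is named. The blind forecast that the hydrogen member would have the lower barrier does not hold: the barrier in electronic energy above the separated molecules at ωB97M-V/def2-TZVP//B3LYP-D3(BJ)/def2-SVP in the gas phase for the methyl member, 7.6 kcal/mol, is lower than that for the hydrogen member, 10.4 kcal/mol. Set the two members side by side and the barrier in electronic energy above the separated molecules at ωB97M-V/def2-TZVP//B3LYP-D3(BJ)/def2-SVP in the gas phase of the methyl member lies 2.8 kcal/mol below that of the hydrogen member. The blind forecast of 2.0 kcal/mol for the gap by which the hydrogen member would lie below the other, both barriers taken in electronic energy above the separated molecules at ωB97M-V/def2-TZVP//B3LYP-D3(BJ)/def2-SVP in the gas phase, came out 4.8 kcal/mol too large.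

What do the two transition states look like? By bond order is meant the Wiberg bond order in the IAO basis, by charge the IAO charge, at B3LYP-D3(BJ)/def2-SVP. The methyl group stands on C6. The bond to ask about is C6-C9. The hydrogen member has C6-C9 measuring 2.34 Å at the transition state of the hydrogen member, and the methyl member has C6-C9 measuring 2.37 Å at the transition state of the methyl member.

Now take the other new bond. C8-C7 at the transition state of the hydrogen member, 2.49 Å, is longer than C6-C9, 2.34 Å. C8-C7 at the transition state of the methyl member, 2.50 Å, is longer than C6-C9, 2.37 Å.

How evenly do the two bonds change? C8-C7 and C6-C9 are about equally far along at the transition state of the hydrogen member, and C8-C7 and C6-C9 are about equally far along at the transition state of the methyl member. And where on the path do these saddle points stand? The transition state is early in both members.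

What about the atom that carries the change? The charge on C6 at the transition state of the hydrogen member, -0.09 e, is more negative than that at the transition state of the methyl member, 0.07 e. At the other end of the chain you find -0.24 e on C8 at the transition state of the hydrogen member and -0.26 e on C8 at the transition state of the methyl member. The two members are about the same in the C8-C7 distance, the charge on C9 and the charge on C7, all at the transition state.

Where does the step end? The reaction energy in electronic energy between the separate, relaxed molecules of the two sides at ωB97M-V/def2-TZVP//B3LYP-D3(BJ)/def2-SVP in the gas phase for the hydrogen member, -72.6 kcal/mol, is higher than that for the methyl member, -75.2 kcal/mol.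

Finally, the barrier in electronic energy above the separated molecules at B3LYP-D3(BJ)/def2-SVP in the gas phase for the methyl member, 3.8 kcal/mol, is lower than that for the hydrogen member, 7.1 kcal/mol.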